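`C/[N+:8]([CH2-:1])=[CH:3]/C#N.CN(C)C(=O)[CH:2]=[CH2:6]>>CN(C)C(=O)[C@@H:2]1[CH2:1][N:8](C)[C@@H:3](C#N)[CH2:6]1`

`C/[N+:8]([CH2-:1])=[CH:3]/C#N.C[CH:2]=[CH2:6]>>C[N:8]1[CH2:1][C@@H:2](C)[CH2:6][C@@H:3]1C#N`

Taken from left to right as drawn, the one reaction is a 1,3-dipolar cycloaddition of an azomethine ylide to an alkene and so is the other.

Both reactions have the same left-hand partner, the azomethine ylide `C/[N+:8]([CH2-:1])=[CH:3]/C#N`: C1 carries the formal negative charge, N8 the formal positive one, and N8 is double-bonded to C3, the carbon with the cyano group. Beside it stands an alkene with the double bond C6-C2: `CN(C)C(=O)[CH:2]=[CH2:6]` in the dimethylcarbamoyl member, `C[CH:2]=[CH2:6]` in the methyl member. On the right-hand side each member has one molecule, `CN(C)C(=O)[C@@H:2]1[CH2:1][N:8](C)[C@@H:3](C#N)[CH2:6]1` in the dimethylcarbamoyl member and `C[N:8]1[CH2:1][C@@H:2](C)[CH2:6][C@@H:3]1C#N` in the methyl member, built on a five-membered ring of one nitrogen and four carbons. In ring order the atoms are N8, C1, C2, C6, C3. Two bonds form, C3-C6 and C1-C2, and they close the ring. C6-C2 drops to a single bond. The double bond at N8 is gone as well: N8 has three single bonds and, like C1, no formal charge. The one group that changes is the substituent on C2, dimethylcarbamoyl in the one member and methyl in the other. It sits directly on C2 on both sides, an atom whose bonds change: an alkene carbon on the left, and on the right the ring carbon that holds the new bond C1-C2.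

The four numbers rest on the structures optimised in the gas phase; lower means further towards the negative; at 1.0 kcal/mol or less apart, two reaction energies are too close to call; either member's reaction energy is a difference between the separate, relaxed molecules of the two sides: right-hand side less left-hand side; neither the kind of energy nor the level changes: each number is an electronic reaction energy at B3LYP-D3(BJ)/def2-SVP.

Taken in the gas phase, the reaction energy is -58.6 kcal/mol in the dimethylcarbamoyl member's case and -56.6 kcal/mol in the methyl member's: a difference of 2.0 kcal/mol, and the dimethylcarbamoyl member lies lower.

The dimethylcarbamoyl member has a reaction energy of -53.0 kcal/mol in a conductor-like polarizable continuum model of acetonitrile, the methyl member one of -51.9 kcal/mol; the two differ by 1.1 kcal/mol, with the dimethylcarbamoyl member the lower.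

Run the methyl member's reaction forwards and the dimethylcarbamoyl member's backwards, on paper: the energy of that exchange is the methyl member's reaction energy less the dimethylcarbamoyl member's.

The step from the gas phase to the conductor-like model of acetonitrile changes the reaction energy of the dimethylcarbamoyl member by +5.6 kcal/mol and that of the methyl member by +4.7 kcal/mol; with its sign, the difference is +2.0 kcal/mol before and +1.1 kcal/mol after the change, 0.9 kcal/mol apart.

In this class, where 381 pairs of 354 reactions are counted, the median sizes are 4.3 kcal/mol for the shift of a reaction energy and 0.5 kcal/mol for the change of a difference; in eight pairs out of ten the change stays at 1.0 kcal/mol or less; 298 pairs can be ranked in the gas phase, and in the conductor-like model of acetonitrile the ranking is unchanged in 280, reversed in none and lost, as too close, in 18; this pair is part of that count.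

If a further pair from the class is to be judged, take the difference in the conductor-like model of acetonitrile to be its value in the gas phase: within 1.0 kcal/mol of that value eight times out of ten; the lower member stays the lower in 280 of 298 pairs that can be ranked; single reaction energies are shifted at least twice as much, 4.3 kcal/mol against 0.5 kcal/mol in the median; agreement between the two settings is counted; the accuracy of the continuum model is a separate matter.

Held against that rule, this pair's difference changes by 0.9 kcal/mol, within the rule's 1.0 kcal/mol; and the dimethylcarbamoyl member keeps the lower reaction energy from the gas phase to the conductor-like model of acetonitrile.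

How often such an estimate holds was counted on some computed cases of the class; for further cases it may hold less often.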